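In `N#Cc1ccc([N:1]=[N+:4]=[N-:9])cc1.O=C1OC[CH:2]=[CH:3]1>>N#Cc1ccc([N:1]2[N:4]=[N:9][C@H:3]3C(=O)OC[C@@H:2]23)cc1`, N1 carries a benzene ring with a cyano group para to it, and N4 and N9 complete the chain of three nitrogens. In the other molecule, C3 sits next to the carbonyl carbon of the ester group, and C2 sits next to the ring methylene that carries the ester oxygen. The drawing joins N1 to C2 and N9 to C3, so two bonds form. N1-N4 drops to a single bond, and so does C2-C3. The step drawn here, read from left to right, is a 1,3-dipolar cycloaddition of an azide to an alkene.

At the saddle point the reacting atoms form a ring of five atoms. That saddle point and the minima on both sides were optimised at B3LYP-D3(BJ)/def2-SVP, and every other level here is a single point on those geometries. How high is the barrier at the level of the optimisation?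

The level is B3LYP-D3(BJ)/def2-SVP in the gas phase, the energies are given in electronic energy and a barrier is counted from the separated molecules, unless something else is named. The calculation finds a barrier that comes to 14.2 kcal/mol in electronic energy above the separated molecules at B3LYP-D3(BJ)/def2-SVP in the gas phase.

What do the other levels give for this saddle point? Three of them share one functional and differ in basis set. The first of the three yields a barrier that comes to 17.4 kcal/mol in electronic energy above the separated molecules at M06-2X/6-31G(d)//B3LYP-D3(BJ)/def2-SVP in the gas phase. The second yields a barrier that comes to 19.0 kcal/mol in electronic energy above the separated molecules at M06-2X/6-311+G(d,p)//B3LYP-D3(BJ)/def2-SVP in the gas phase. The third arrives at a barrier that comes to 22.6 kcal/mol in electronic energy above the separated molecules at M06-2X/def2-TZVP//B3LYP-D3(BJ)/def2-SVP in the gas phase. The remaining level keeps the basis set of the optimisation under another functional, and there the result is a barrier that comes to 17.9 kcal/mol in electronic energy above the separated molecules at ωB97X-D/def2-SVP//B3LYP-D3(BJ)/def2-SVP in the gas phase.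

What about the other end of the path, the product against the two starting molecules? The level of the optimisation gives a -22.3 kcal/mol reaction energy in electronic energy between the separate, relaxed molecules of the two sides at B3LYP-D3(BJ)/def2-SVP in the gas phase. The three basis sets of the shared functional, in the same order, give a -28.6 kcal/mol reaction energy in electronic energy between the separate, relaxed molecules of the two sides at M06-2X/6-31G(d)//B3LYP-D3(BJ)/def2-SVP in the gas phase, then a -24.8 kcal/mol reaction energy in electronic energy between the separate, relaxed molecules of the two sides at M06-2X/6-311+G(d,p)//B3LYP-D3(BJ)/def2-SVP in the gas phase, and then a -21.2 kcal/mol reaction energy in electronic energy between the separate, relaxed molecules of the two sides at M06-2X/def2-TZVP//B3LYP-D3(BJ)/def2-SVP in the gas phase. The remaining level gives a -28.9 kcal/mol reaction energy in electronic energy between the separate, relaxed molecules of the two sides at ωB97X-D/def2-SVP//B3LYP-D3(BJ)/def2-SVP in the gas phase.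

How large is each shift of the barrier against the level of the optimisation? Taking the levels in the same order, from B3LYP-D3(BJ)/def2-SVP to M06-2X/6-31G(d)//B3LYP-D3(BJ)/def2-SVP the barrier, counted from the separated molecules, rises by 3.2 kcal/mol; both barriers are in electronic energy in the gas phase. With the second basis set, from B3LYP-D3(BJ)/def2-SVP to M06-2X/6-311+G(d,p)//B3LYP-D3(BJ)/def2-SVP the barrier, counted from the separated molecules, rises by 4.8 kcal/mol; both barriers are in electronic energy in the gas phase. With the third, from B3LYP-D3(BJ)/def2-SVP to M06-2X/def2-TZVP//B3LYP-D3(BJ)/def2-SVP the barrier, counted from the separated molecules, rises by 8.4 kcal/mol; both barriers are in electronic energy in the gas phase. For the remaining level, from B3LYP-D3(BJ)/def2-SVP to ωB97X-D/def2-SVP//B3LYP-D3(BJ)/def2-SVP the barrier, counted from the separated molecules, rises by 3.7 kcal/mol; both barriers are in electronic energy in the gas phase.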